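A cyano aldehyde with a neighbouring alcohol carbon falls apart into an enol and formyl cyanide: `C[C:1](C)([C:9]#N)[C@:8](C)(O)[CH:7]=O>>C[C:1](C)=[C:8](C)O.N#[C:9][CH:7]=O`. How high is the barrier above the reactant, and what is the reaction energy? The answer is wanted in the following convention. The energies are electronic energies at B3LYP-D3/TZVP in the gas phase, each side as the set optimised it, each molecule on its own: the energies and the saddle point come from the RGD1 data set, which assigned the saddle point to this reaction with a trained classifier and reports no path followed from it at a DFT level. Ours are the bond orders (Wiberg, IAO basis) and the IAO charges, at B3LYP-D3(BJ)/def2-SVP on the set's geometries.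

Read the structures. In the reactant `C[C:1](C)([C:9]#N)[C@:8](C)(O)[CH:7]=O`, C1 carries two methyl groups and the cyano carbon C9. Its neighbour C8 carries a methyl group, the hydroxyl group and the aldehyde carbon C7. In the products, `C[C:1](C)=[C:8](C)O` keeps C1 and C8, and `N#[C:9][CH:7]=O` holds C7 and C9 bonded to each other. So C1-C9 breaks, C8-C7 breaks, and C7-C9 forms as the one new bond, while C8-C1 rises to a double bond. The four reacting atoms C1, C8, C7 and C9 make up a ring of four atoms at the transition state.

What do the distances in that ring look like? The optimised saddle point has 1.77 Å for C7-C9 and 1.64 Å for C8-C7 and 2.16 Å for C1-C9 at the transition state.

How far has each of the two breaking bonds changed there? On C1-C9 and C8-C7 the bond orders say this: C1-C9 has made 74% of its change in bond order, and C8-C7 has made 18% of its change in bond order. For the new bond, C7-C9 has made 59% of its change in bond order. Where does that place the saddle point between the two sides? On average the three forming and breaking bonds stand at 51% of their change in bond order, and the saddle point is central.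

How much double-bond character sits between the two carbons of the enol at that geometry? The calculation finds a C8-C1 bond order of 1.03 at the transition state.

Now the energies. What does a four-membered arrangement with two carbon-carbon bonds breaking cost? The computed result is a barrier of 67.2 kcal/mol above the reactant. What do the two product molecules come to against the reactant? The fragmentation has a reaction energy of 31.1 kcal/mol. And the way back, enol plus formyl cyanide? For that direction the calculation has a reverse barrier above the separate products that comes to 36.1 kcal/mol.

In short: a barrier of 67.2 kcal/mol above the reactant at B3LYP-D3/TZVP; a reaction energy of 31.1 kcal/mol at B3LYP-D3/TZVP.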